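Which bonds change in the step `CC(=O)[C@@H:9]1[CH:1]=[CH:6][CH2:8][S@:4](=O)[O:7]1>>CC(=O)/[CH:9]=[CH:1]/[CH:6]=[CH2:8].O=[S:4]=[O:7]`, and between which atoms? An acetyl group sits on C9, the ring carbon that also carries O7, C1 and one hydrogen. C8, the other carbon that loses a bond, is a methylene group bonded to C6 and S4, and S4 carries, besides O7 and C8, a second oxygen, drawn doubly bonded. The step drawn here, read from left to right, is a retro-hetero-Diels-Alder loss of sulfur dioxide from a sultine to a diene. The reactant `CC(=O)[C@@H:9]1[CH:1]=[CH:6][CH2:8][S@:4](=O)[O:7]1` has a six-membered ring of C9, C1, C6, C8, S4 and O7, with its one ring double bond between C1 and C6. On the product side stand two molecules: the diene `[CH2:8]=[CH:6]/[CH:1]=[CH:9]/C(C)=O`, an open chain with the acetyl group on C9 and a methylene end at C8, and sulfur dioxide `O=[S:4]=[O:7]`, which holds S4 and O7. C8-S4 breaks and C9-O7 breaks, and no new bond joins atoms that were apart in the reactant. C1-C9 rises to a double bond, C6-C8 rises to a double bond, and C6-C1 drops to a single bond. O7-S4 rises to a double bond. The drawing gives C1-C9 the E geometry. C9 and S4 are stereocentres as drawn, and neither is a stereocentre on the product side. The energies are electronic, in the gas phase; both levels are run on one set of geometries, from B3LYP-D3(BJ)/def2-SVP; a reaction energy is the difference between the separate, relaxed molecules of the two sides. The reaction energy of this step is 12.4 kcal/mol at B3LYP-D3(BJ)/def2-SVP, 6.5 kcal/mol at ωB97M-V/def2-TZVP; the shift is -5.9 kcal/mol. Among the 326 steps counted for this class, the same change of level shifts the reaction energy by -5.8 kcal/mol in the median, by -6.9 kcal/mol to -4.1 kcal/mol in eight of ten; this step is among those counted and lies inside that span. As to a further step of the class, the estimate of the reaction energy at ωB97M-V/def2-TZVP is the value at B3LYP-D3(BJ)/def2-SVP less 5.8 kcal/mol, usually to within 1.7 kcal/mol, as far as that span reaches from the median; it is the shift's spread that the margin measures: how near either level comes to the true value is another matter. Applied to this step, the rule turns 12.4 kcal/mol into 6.6 kcal/mol (less 5.8 kcal/mol); the calculation at ωB97M-V/def2-TZVP has 6.5 kcal/mol, a gap of 0.1 kcal/mol, inside the margin.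

How often such an estimate holds was counted on some computed cases of the class; for further cases it may hold less often.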